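`C[Si:4](C)(C)[N:1](c1ccccc1)[CH:3]=[O:5]`

Si4-O5 is the bond to be made and Si4-N1 the bond to be broken in `C[Si:4](C)(C)[N:1](c1ccccc1)[CH:3]=[O:5]>>C[Si:4](C)(C)[O:5]/[CH:3]=[N:1]/c1ccccc1`. One bond forms and one bond breaks, and both are bonds of the silicon atom. Si4 carries three methyl groups, and these stay on it from one side of the arrow to the other.

What happens to the atoms between nitrogen and oxygen? N1 and O5 are both bonded to C3, so the silicon passes from one neighbour of C3 to the other. C3 keeps its three partners: N1, O5 and its hydrogen. Its bonds to N1 and O5 do change: N1-C3 rises to a double bond and C3-O5 drops to a single bond.

How many neighbours does each atom have on the two sides? In the reactant, N1 has three neighbours, Si4, C3 and a carbon of the phenyl ring, all by single bonds, and O5 has one neighbour, C3, by a double bond. In the product, N1 has two neighbours, C3 and the phenyl carbon, and O5 also has two, C3 and Si4. Si4 has four neighbours on either side: three methyl carbons and one further atom, nitrogen on the left of the arrow and oxygen on the right.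

Does anything else take part? The phenyl ring stays attached to N1, and none of its bonds changes. Neither side carries a formal charge. As drawn, the product has O5 and the phenyl ring on opposite sides of the double bond N1-C3.

Each number in a solvent rests on single points at the gas-phase geometries, in electronic energy at B3LYP-D3(BJ)/def2-SVP, and is set against the gas phase; the barrier is counted from the minimum at the reactant end of the path; up to 0.5 kcal/mol counts as about the same. In the calculation, the transfer of Si4 from N1 to O5 has a barrier of 20.2 kcal/mol in the gas phase.

In the conductor-like model acetonitrile raises the barrier by 0.9 kcal/mol and toluene raises it by 0.4 kcal/mol: the second counts as about the same as in the gas phase. In SMD acetonitrile raises the barrier by 0.2 kcal/mol and toluene raises it by 0.1 kcal/mol: both count as about the same as in the gas phase. The two continuum models part most for acetonitrile: SMD gives a barrier 0.7 kcal/mol lower than the conductor-like model.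

Charges are IAO charges. The labelled atoms are N1, the nitrogen bearing the phenyl ring, C3, the carbon bearing the hydrogen, O5, the oxygen on C3, and Si4, the silicon bearing the three methyl groups; at them Si4-O5 forms, Si4-N1 breaks, N1-C3 rises to a double bond and C3-O5 drops to a single bond. Signs aside, the labelled atoms bear about as much charge at the transition state as at the reactant end of the path. In every 100 steps computed alike whose labelled atoms bear about as much charge, signs aside, at the transition state, acetonitrile in the conductor-like model lowers the barrier in 46, raises it in 18 and leaves it about the same in 36: this step belongs to the 18 with the higher barrier; in SMD acetonitrile leaves this step's barrier about the same.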